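Notes to self on the hydrogen shift in `Nc1ccon1`. The forecaster could see the two drawn structures, the list of bonds that change, and which kind of calculation would be asked about. It could see no energy, no length and no bond order. The whole step with labels is `Nc1n[o:2][cH:8][cH:7]1>>NC1=[C+:7][CH2:8][O:2][N-]1`.

What anyone can read off the drawing. The reactant is a five-membered ring holding one oxygen, O2, and one nitrogen next to it, with an amino group on the carbon beside that nitrogen. H7 sits on C7. C8 is the ring carbon between C7 and O2. In the step C7-H7 breaks and C8-H7 forms. The ring stays closed. In the product C8 carries two hydrogens, C7 carries none and is drawn with a formal positive charge, and the ring nitrogen is drawn with a formal negative charge. H7, C7 and C8 are the three reacting atoms, so the transition state holds a ring of three atoms.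

Now the forecaster's chain of thought. The forecaster reasoned that the product gives up the cyclic conjugation of the reactant and leaves C7 as a divalent carbon. It reasoned that the amino group could not reach C7 directly, and that O2 would be cut off from C7 by the saturated C8. The product was therefore expected to be a very costly isomer. From that the forecaster concluded that the saddle point should lie close to the product side. It pictured H7 bridging C7 and C8, with the new bond expected to be closer to a normal bond than the old one, which should already be stretched. The forecaster thought that the barrier would combine the cost of losing the cyclic conjugation with the cost of the bridged shift. It also assumed that the way back from such a product should cost little, so the barrier was expected to sit only somewhat above the product energy.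

Then the calculation, geometry before energy. In the reactant the calculation gives C7-H7 measuring 1.09 Å at the reactant end of the path. The bridged arrangement at the saddle point shows 1.18 Å for C8-H7 and 1.60 Å for C7-H7 at the transition state. For reference, the finished bond comes out as C8-H7 measuring 1.11 Å at the product end of the path. A note on definitions before the next numbers: the bond orders are of Wiberg's kind, in the IAO basis and the charges are IAO charges. On these, the calculation gives C8-H7 with a bond order of 0.68 at the transition state and C7-H7 with a bond order of 0.22. As for the overall change, the two forming and breaking bonds have made 78% of their change in bond order on average. On the form of the path, the path has a single stage.

Energies next. The convention for them: barriers are counted from the minimum at the reactant end of the path; unless something else is named they are given in electronic energy, in the gas phase, at B3LYP-D3(BJ)/def2-SVP. The calculation gives a 77.0 kcal/mol barrier in electronic energy above the minimum at the reactant end of the path at B3LYP-D3(BJ)/def2-SVP in the gas phase. The product end of the path comes with a reaction energy of 73.5 kcal/mol in electronic energy between the minima at the two ends of the path at B3LYP-D3(BJ)/def2-SVP in the gas phase.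

Verdicts, item by item. On where the saddle point lies: the blind forecast that the transition state would be late holds: the saddle point is late. On the forming bond: the blind forecast of 1.32 Å for C8-H7 at the transition state came out 0.14 Å too long, which counts as a hit. On the breaking bond: the forecast of 1.36 Å for C7-H7 came out 0.24 Å too short. On the height of the climb: the blind forecast of 74.0 kcal/mol for the barrier in electronic energy above the minimum at the reactant end of the path at B3LYP-D3(BJ)/def2-SVP in the gas phase came out 3.0 kcal/mol too low.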